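Notes to self on one cycloaddition, forecast against calculation. On seeing the structures, the forecaster thought of a dipolar cycloaddition in which a three-atom unit adds across the alkene to close an isoxazoline ring.

What the drawings show: partner A is `[O-:5][N+:9]#[C:6]Br`, which bears O5, C6 and N9, and partner B is `CC(C)(C)/[CH:3]=[CH:8]/[N+](=O)[O-]`, which bears C3 and C8. In partner A, C6 carries the bromine and is joined to N9, which is joined to O5. In partner B, C3 carries the tert-butyl group and C8 carries the nitro group. C6-C3 forms and O5-C8 forms, so a five-membered ring closes in the product `CC(C)(C)[C@@H:3]1[C:6](Br)=[N:9][O:5][C@H:8]1[N+](=O)[O-]`. The triple bond C6-N9 drops to a double bond, and the double bond C3-C8 drops to a single bond.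

Now the forecast, retold briefly. The forecaster reasoned that the nitro group pulls electron density out of the alkene, so that the carbon end of the dipole would act as the attacking end at C3. It reasoned that the oxygen would then close onto C8. The forecaster expected the carbon-carbon contact to be the tighter of the two at the saddle point, since it thought this the main orbital interaction with such an alkene. The carbon-oxygen distance should therefore be noticeably longer, in the forecaster's view. For the barrier, the forecaster argued that the nitro group would bring it down relative to a plain alkene, while the tert-butyl group would add some resistance. It thought the bromine would make the dipole somewhat more electrophilic, and it judged that this effect would count for less than the nitro group. Counting from a weakly bound complex, the forecaster expected a moderate climb. The forecaster expected ring formation to release a lot of energy, and on that ground it guessed an early saddle point.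

On to the calculation, geometry to start with. At the saddle point the reacting atoms form a ring of five atoms, and the path has a single stage. The optimised saddle point has C6-C3 measuring 2.21 Å at the transition state. For this carbon-carbon distance, the forecast of 2.20 Å for C6-C3 is 0.01 Å shorter than the calculated value and counts as a hit. The other new contact comes out as O5-C8 measuring 2.31 Å. The forecast of 2.50 Å for O5-C8 is 0.19 Å longer than the calculated value. For reference, the ring at the far end of the path has C6-C3 measuring 1.52 Å at the product end of the path and O5-C8 measuring 1.39 Å.

Next question: how far have the bonds come? A convention to note here: the charges are IAO charges and the bond orders are of Wiberg's kind, in the IAO basis, at B3LYP-D3(BJ)/def2-SVP. By that count C6-C3 stands at 31% of its change in bond order at the transition state, and O5-C8 stands at 20% of its change in bond order. As one figure for both, the two forming bonds have made 26% of their change in bond order on average. Where the saddle point sits on the path: the blind forecast that the transition state would be early holds: the transition state is early.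

Finally the energies. Convention for these: the level is ωB97M-V/def2-TZVP//B3LYP-D3(BJ)/def2-SVP in the gas phase and the energies are given in enthalpy, unless something else is named; a barrier is counted from the complex of the two partners. Ring closure comes with a reaction energy of -48.3 kcal/mol in enthalpy between the minima at the two ends of the path at ωB97M-V/def2-TZVP//B3LYP-D3(BJ)/def2-SVP in the gas phase. A decomposition is available for the climb from the free molecules: the 16.4 kcal/mol of electronic energy to distort partner A, the 7.3 kcal/mol of electronic energy to distort partner B and the electronic interaction energy of -17.3 kcal/mol between them add up to the barrier of 6.4 kcal/mol in electronic energy above the separated molecules at B3LYP-D3(BJ)/def2-SVP in the gas phase. The number to keep is the other one, and the calculation finds a 16.9 kcal/mol barrier in enthalpy above the complex of the two partners at ωB97M-V/def2-TZVP//B3LYP-D3(BJ)/def2-SVP in the gas phase. Against that value, the blind forecast of 12.0 kcal/mol for the barrier in enthalpy above the complex of the two partners at ωB97M-V/def2-TZVP//B3LYP-D3(BJ)/def2-SVP in the gas phase lies 4.9 kcal/mol under the calculated value.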